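A: Bonds to make and break in `O=C(C(F)(F)F)[C:1]1=[CH:3][C:7](=O)[CH2:5]1>>O=C(C(F)(F)F)[C:1]([CH:3]=[C:7]=O)=[CH2:5]`: C7-C5 breaks, and no new connection forms anywhere. Around it the drawn bonds shift: C3-C1 drops to a single bond, C7-C3 rises to a double bond, and C1-C5 rises to a double bond.

B: The step drawn here, read from left to right, is an electrocyclic ring opening of a cyclobutenone to a vinylketene.

B: What sits on the ring?

A: The reactant is a four-membered ring. C7 carries the ketone oxygen, C5 is a methylene, C3 has one hydrogen, and the trifluoroacetyl group stands on C1. So the breaking bond joins the carbonyl carbon to the methylene. In the product, C7 is doubly bonded to C3 and to its oxygen, and C5 is the methylene end of a double bond to C1.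

B: Then the open questions. How far has C7-C5 stretched at the saddle point, and do the neighbouring bonds move in step with it? Does charge shift between the two ends of the breaking bond? How high is the climb, and where does the step end?

A: Take the stretch. The optimised reactant has a C7-C5 distance of 1.56 Å at the reactant end of the path, and the saddle point shows a C7-C5 distance of 2.08 Å at the transition state.

B: And in terms of bonding?

A: A note on terms: charges are IAO charges and bond orders are Wiberg bond orders in the IAO basis, at B3LYP-D3(BJ)/def2-SVP. The breaking bond stands at a C7-C5 bond order of 0.45 at the transition state, and C7-C5 has covered 54% of the way to its product bond order.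

B: What about its neighbours?

A: They show a C7-C3 bond order of 1.30, a C1-C5 bond order of 1.29 and a C3-C1 bond order of 1.41.

B: Where does that put the saddle point along the path?

A: The transition state is central, and the path has a single stage.

B: Does charge move across the breaking bond?

A: The reactant has a charge of 0.38 e on C7 at the reactant end of the path and a charge of -0.31 e on C5. The saddle point carries a charge of 0.40 e on C7 at the transition state and a charge of -0.36 e on C5.

B: Now the energy. How high is the climb?

A: The level is PBE0-D3(BJ)/def2-SVP//B3LYP-D3(BJ)/def2-SVP in the gas phase, the energies are given in free energy (harmonic, 1 atm) and a barrier is counted from the minimum at the reactant end of the path, unless something else is named. The step has a 26.3 kcal/mol barrier in free energy (harmonic, 1 atm) above the minimum at the reactant end of the path at PBE0-D3(BJ)/def2-SVP//B3LYP-D3(BJ)/def2-SVP in the gas phase.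

B: And where does it end?

A: The path closes at `C=C(C=C=O)C(=O)C(F)(F)F`, with a -4.4 kcal/mol reaction energy in free energy (harmonic, 1 atm) between the minima at the two ends of the path at PBE0-D3(BJ)/def2-SVP//B3LYP-D3(BJ)/def2-SVP in the gas phase.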